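How high is the barrier of the step `COC(OC)[C@@H]1C[C@H:6]2[CH:2]=[N:8][C@@H:5]1[N:1]=[N:3]2>>COC(OC)[C@@H]1C[CH:6]=[CH:2][N:8]=[CH:5]1.[N:3]#[N:1]`, and what does "the barrier" mean for each number that can be quoted for it?

The answer starts at the drawn reactant. The dimethoxymethyl group stands on the ring carbon next to C5, and a methylene stands next to C6. These two ring carbons are joined to each other. C5 and C6 each carry one hydrogen and are the two bridgeheads: N3-N1, a nitrogen-nitrogen double bond, spans them on one side, and N8-C2, a carbon-nitrogen double bond, spans them on the other.

The step drawn here, read from left to right, is a retro-Diels-Alder loss of dinitrogen from the bicyclic adduct of an azine and an alkene.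

The bonds C6-N3 and N1-C5 break, and N3-N1 rises to a triple bond. C6-C2 and C5-N8 each rise to a double bond, while N8-C2 drops to a single bond. What remains is a six-membered ring beside free dinitrogen.

From these structures one would expect an easy step, because the triple bond of the departing dinitrogen should be very strong. The forecaster judged the dimethoxymethyl group to be a spectator. The forecaster reasoned that the new conjugation in the ring should add to the driving force. It expected a reaction energy below zero on both counts.

What follows is electronic energy at ωB97M-V/def2-TZVP on geometries from B3LYP-D3(BJ)/def2-SVP in the gas phase, with each barrier counted from the reactant at its lowest located minimum, wherever nothing else is named.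

The calculation finds an 11.3 kcal/mol barrier in electronic energy above the reactant at its lowest located minimum at ωB97M-V/def2-TZVP//B3LYP-D3(BJ)/def2-SVP in the gas phase for the saddle point. On that height, the blind forecast of 22.0 kcal/mol for the barrier in electronic energy above the reactant at its lowest located minimum at ωB97M-V/def2-TZVP//B3LYP-D3(BJ)/def2-SVP in the gas phase turned out 10.7 kcal/mol too high.

The bare electronic energy is the first of several kinds of energy for one and the same saddle point. The next kind brings a 9.4 kcal/mol barrier in electronic energy with zero-point energy above the reactant at its lowest located minimum at ωB97M-V/def2-TZVP//B3LYP-D3(BJ)/def2-SVP in the gas phase. Enthalpy comes next with a 9.6 kcal/mol barrier in enthalpy above the reactant at its lowest located minimum at ωB97M-V/def2-TZVP//B3LYP-D3(BJ)/def2-SVP in the gas phase.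

The free energy of activation is the free energy of the saddle point minus that of the starting minimum, the quantity that governs the rate of the step. Its harmonic form comes to a 9.1 kcal/mol barrier in free energy (harmonic, 1 atm) above the reactant at its lowest located minimum at ωB97M-V/def2-TZVP//B3LYP-D3(BJ)/def2-SVP in the gas phase. The treatment of the low modes brings a 9.2 kcal/mol barrier in free energy (low modes after Grimme, 1 atm) above the reactant at its lowest located minimum at ωB97M-V/def2-TZVP//B3LYP-D3(BJ)/def2-SVP in the gas phase. Moving to the other standard state leaves a 9.1 kcal/mol barrier in free energy (harmonic, 1 M) above the reactant at its lowest located minimum at ωB97M-V/def2-TZVP//B3LYP-D3(BJ)/def2-SVP in the gas phase and a 9.2 kcal/mol barrier in free energy (low modes after Grimme, 1 M) above the reactant at its lowest located minimum at ωB97M-V/def2-TZVP//B3LYP-D3(BJ)/def2-SVP in the gas phase.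

Where does the count start? The path's own beginning is a second zero, with an 11.3 kcal/mol barrier in electronic energy above the minimum at the reactant end of the path at ωB97M-V/def2-TZVP//B3LYP-D3(BJ)/def2-SVP in the gas phase.

Where does the step lead? The calculation closes the path with a reaction energy that comes to -34.8 kcal/mol in electronic energy between the minima at the two ends of the path at ωB97M-V/def2-TZVP//B3LYP-D3(BJ)/def2-SVP in the gas phase. The geometry method returns a reaction energy that comes to -32.9 kcal/mol in electronic energy between the minima at the two ends of the path at B3LYP-D3(BJ)/def2-SVP in the gas phase. The final count reports a reaction energy that comes to -33.1 kcal/mol in electronic energy between the separate, relaxed molecules of the two sides at ωB97M-V/def2-TZVP//B3LYP-D3(BJ)/def2-SVP in the gas phase. The blind forecast of -52.0 kcal/mol for the reaction energy in electronic energy between the separate, relaxed molecules of the two sides at ωB97M-V/def2-TZVP//B3LYP-D3(BJ)/def2-SVP in the gas phase turned out 18.9 kcal/mol too low.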